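At the reactant end of the path, before any bond has started to change, the two partners are the molecules on the left of this scheme: `c1cc([C:9]([CH:5]=[C:7]=[O:8])=[O:4])ccn1.C[C:6]#[CH:10]>>C[c:6]1[o:4][c:9](-c2ccncc2)[cH:5][c:7](=[O:8])[cH:10]1`. The step drawn here, read from left to right, is a [4+2] cycloaddition of an alpha-oxoketene with an alkyne to a 4H-pyran-4-one.

One partner, `c1cc([C:9]([CH:5]=[C:7]=[O:8])=[O:4])ccn1`, is an open chain of atoms running O4, C9, C5, C7, O8. O4 is doubly bonded to C9, C9 is singly bonded to C5, C5 is doubly bonded to C7, and C7 is doubly bonded to O8. The chain therefore holds a ketone group at C9 and a ketene unit made up of C5, C7 and O8. C9 carries a pyridine ring, attached through the ring carbon para to the nitrogen. C5 carries one hydrogen and stands between C9 and C7. C7 carries no hydrogen, and its only neighbours are C5 and O8. The other partner, `C[C:6]#[CH:10]`, is a terminal alkyne with a triple bond between C6 and C10. C6 carries the methyl group, and C10 carries a hydrogen.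

Two bonds form between the partners, and no bond breaks. O4-C6 joins the ketone oxygen to the alkyne carbon that bears the methyl group. C7-C10 joins the central ketene carbon to the alkyne carbon that bears the hydrogen. Within the former partners, O4-C9 drops to a single bond, C5-C7 drops to a single bond, C9-C5 rises to a double bond, and C6-C10 drops to a double bond. The two new links close a path of atoms that runs O4, C6, C10, C7, C5, C9 and back to O4. O8 stands outside this path, attached to C7.

The product, `C[c:6]1[o:4][c:9](-c2ccncc2)[cH:5][c:7](=[O:8])[cH:10]1`, is a six-membered ring containing one oxygen atom. In this ring O4 has C6 and C9 as its neighbours, so the methyl group and the pyridine ring stand on the two carbons flanking the ring oxygen. C7 bears O8 as a carbonyl oxygen and is flanked by C5 and C10, each of which carries one hydrogen.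

Energies are electronic, at B3LYP-D3(BJ)/def2-SVP in the gas phase, counted from the complex of the two partners; how far a bond has come means the share made of its change in Wiberg bond order between the path's two ends. The step has a barrier of 17.1 kcal/mol and a reaction energy of -58.7 kcal/mol. The saddle point in numbers: O4-C6 2.36 Å (bond order 0.11) and C7-C10 1.97 Å (bond order 0.40). There the two forming bonds have come 24% of their way on the mean; in its class, 244 steps computed alike, the median is 24% and eight of ten lie between 15% and 27%: this step lies inside that span. These steps split at their median reaction energy, -58.4 kcal/mol: the more downhill half has its saddle points at a median of 23%, the other half at 25%: in this class the bonds have come less far at the saddle points of the more downhill steps; this step is of the more downhill half. Three classes, computed alike and ordered by their median reaction energies, each with that median and, behind it, the median of how far the bonds have come at its saddle points: this step's class, 244 steps: -58.4 kcal/mol, 24%; a 1,3-dipolar cycloaddition of a diazo compound to a thiocarbonyl group, 49 steps: -23.1 kcal/mol, 31%; a retro-Diels-Alder loss of carbon dioxide from the bicyclic adduct of a 2-pyrone and an alkene, 59 steps: -8.5 kcal/mol, 54%. In 0 of every 100 steps of this step's class the bond that stands in O4-C6's place is further along at the saddle point than the one in C7-C10's, in 67 the other way round; in 33 the two are level or no call can be made; in this step C7-C10 is the further along. Within 9 points of the median of this step's class: there lie eight of ten or more of its steps, and so much a next step of the class has to allow for; less far the more downhill that next step is.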